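The bonds to make and break stand in this drawing: `[CH2:9]=[CH:5][O-:7].C1C[C:3](=[O:2])[CH:6]=[CH:10]C1>>C1C[C:3]([O-:2])=[CH:6][C@@H:10]([CH2:9][CH:5]=[O:7])C1`. C9-C10 is the new bond, and it joins the methylene end of the small enolate to C10 of the six-membered ring. The drawing shows no bond breaking outright. The other changes are shifts of double bonds. In the small fragment, C9-C5 drops to a single bond and C5-O7 rises to a double bond. In the ring, C10-C6 drops to a single bond, C6-C3 rises to a double bond and C3-O2 drops to a single bond. The negative charge sits on O7 in the reactant and on O2 in the product. As drawn, from left to right, this step is a Michael addition of an enolate or phenolate through carbon.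

When I plan a reaction I want one number for the barrier, and a calculation can offer several for the same saddle point. How high is the climb? What happens to that figure when the kind of energy changes, and what happens when the count starts from another point?

Here the level is ωB97M-V/def2-TZVP//B3LYP-D3(BJ)/ma-def2-SVP (with p functions on hydrogen) in a conductor-like polarizable continuum model of dimethyl sulfoxide, energies are told in electronic energy and a barrier is measured from the separated molecules, save where something else is named; the geometries were optimised in that medium too. On that footing the saddle point stands at a barrier of 8.7 kcal/mol in electronic energy above the separated molecules at ωB97M-V/def2-TZVP//B3LYP-D3(BJ)/ma-def2-SVP (with p functions on hydrogen) in a conductor-like polarizable continuum model of dimethyl sulfoxide. The next kind of energy brings a barrier of 10.2 kcal/mol in electronic energy with zero-point energy above the separated molecules at ωB97M-V/def2-TZVP//B3LYP-D3(BJ)/ma-def2-SVP (with p functions on hydrogen) in a conductor-like polarizable continuum model of dimethyl sulfoxide. Enthalpy comes with a barrier of 9.7 kcal/mol in enthalpy above the separated molecules at ωB97M-V/def2-TZVP//B3LYP-D3(BJ)/ma-def2-SVP (with p functions on hydrogen) in a conductor-like polarizable continuum model of dimethyl sulfoxide. Free energy is the figure a synthetic chemist reaches for, and the calculation has a barrier of 21.7 kcal/mol in free energy (harmonic, 1 atm) above the separated molecules at ωB97M-V/def2-TZVP//B3LYP-D3(BJ)/ma-def2-SVP (with p functions on hydrogen) in a conductor-like polarizable continuum model of dimethyl sulfoxide. The Grimme treatment of the low modes gives a barrier of 22.2 kcal/mol in free energy (low modes after Grimme, 1 atm) above the separated molecules at ωB97M-V/def2-TZVP//B3LYP-D3(BJ)/ma-def2-SVP (with p functions on hydrogen) in a conductor-like polarizable continuum model of dimethyl sulfoxide.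

The standard state says at which fixed concentration or pressure each dissolved molecule is taken to be when its free energy is quoted. Changing that reference gives a barrier of 19.8 kcal/mol in free energy (harmonic, 1 M) above the separated molecules at ωB97M-V/def2-TZVP//B3LYP-D3(BJ)/ma-def2-SVP (with p functions on hydrogen) in a conductor-like polarizable continuum model of dimethyl sulfoxide. With the Grimme treatment as well, the figure is a barrier of 20.3 kcal/mol in free energy (low modes after Grimme, 1 M) above the separated molecules at ωB97M-V/def2-TZVP//B3LYP-D3(BJ)/ma-def2-SVP (with p functions on hydrogen) in a conductor-like polarizable continuum model of dimethyl sulfoxide. The method behind the geometries offers its own view of this step: at B3LYP-D3(BJ)/ma-def2-SVP (with p functions on hydrogen) in a conductor-like polarizable continuum model of dimethyl sulfoxide, free energy (harmonic, 1 M) in place of electronic energy raises the barrier, counted from the separated molecules, by 11.1 kcal/mol.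

From where is the climb counted? Up to now the zero has been the two separated molecules. The partners also form a complex at the reactant end of the path, and from that complex the climb comes out as a barrier of 11.5 kcal/mol in electronic energy above the complex of the two partners at ωB97M-V/def2-TZVP//B3LYP-D3(BJ)/ma-def2-SVP (with p functions on hydrogen) in a conductor-like polarizable continuum model of dimethyl sulfoxide. In free energy, the same complex gives a barrier of 15.6 kcal/mol in free energy (harmonic, 1 M) above the complex of the two partners at ωB97M-V/def2-TZVP//B3LYP-D3(BJ)/ma-def2-SVP (with p functions on hydrogen) in a conductor-like polarizable continuum model of dimethyl sulfoxide. Counted from the complex of the two partners the barrier in electronic energy at B3LYP-D3(BJ)/ma-def2-SVP (with p functions on hydrogen) in a conductor-like polarizable continuum model of dimethyl sulfoxide is 2.3 kcal/mol higher than counted from the separated molecules. One caution: in a basis of this size each partner borrows the other's basis functions once the two are close, which lowers the complex and the transition state by a few kcal/mol against the separated molecules (basis-set superposition).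

Where does the step lead? The path ends at the ring enolate `O=CC[C@@H]1C=C([O-])CCC1`. The step shows a reaction energy of -11.1 kcal/mol in electronic energy between the minima at the two ends of the path at ωB97M-V/def2-TZVP//B3LYP-D3(BJ)/ma-def2-SVP (with p functions on hydrogen) in a conductor-like polarizable continuum model of dimethyl sulfoxide. The geometry method shows a reaction energy of -9.3 kcal/mol in electronic energy between the minima at the two ends of the path at B3LYP-D3(BJ)/ma-def2-SVP (with p functions on hydrogen) in a conductor-like polarizable continuum model of dimethyl sulfoxide.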